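`O=S(c1cnccc1)(=O)Nc1ccc(F)c(C#Cc2cnc3[c:6]([c:1]([n:5][nH]3)-[c:3]3[c:4](ccc[cH:8]3)[Cl:7])[cH:9]2)c1F`

We begin at the board with the atoms on both sides of C3-C1, the bond joining a benzene ring to the five-membered ring of a fused bicycle, with the alkyne and the sulfonamide far off at the other end: `O=S(c1cnccc1)(=O)Nc1ccc(F)c(C#Cc2cnc3[c:6]([c:1]([n:5][nH]3)-[c:3]3[c:4](ccc[cH:8]3)[Cl:7])[cH:9]2)c1F`
Next to the axis, C6 belongs to a fused ring, N5 is bare, C4 bears a chlorine and C8 bears a hydrogen. We now mark what the benzene ring does. No bond forms or breaks: this is a rotation about the bond linking two aromatic rings, through the plane. In the flat form C4 lines up with N5, and C8 with C6. A neural network potential named OrbMol v2 provided coordinates and energies.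

The forecaster took the flat crossing as the whole problem. It placed the chlorine on C4 beside N5, whose lone pair pointed straight at it, and pressed H8 on C8 against H9 on the six-membered ring. The five-membered ring splayed its outer angles and eased both contacts, the forecaster reasoned, yet chlorine against the lone pair remained a real clash in size and in charge, with no hydrogen on N5 to offer any attraction. The hydrogen contact on the far side added a further cost, much as in a phenyl-substituted indazole. Bending of the carbon-chlorine bond, opening of the angles at C1 and C3, and some overlap between the rings gave a little back, which led it to a moderate barrier, below that of biaryls with substituents on both ortho positions. For the minimum it pictured a clear twist, held short of perpendicular by that overlap, and it set the distant alkyne and sulfonamide aside.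

Now we write the calculation beside that reasoning. Gas-phase electronic energy is meant, measured from the first minimum, except where stated. The path over the top passes a saddle point 3.9 kcal/mol above the start in electronic energy, and it carries a free energy barrier of 4.7 kcal/mol at 298 K (low modes treated after Grimme). The path began from one starting conformer. The forecast of 5.5 kcal/mol for the barrier in electronic energy came out 1.6 kcal/mol too high. The potential aims to copy ωB97M-V with def2-TZVPD.

Where do the two ends of the path sit? End minus start comes to 0.8 kcal/mol in electronic energy, and the two count as level. In free energy at 298 K, the end minus the start is 0.4 kcal/mol.

How far does the benzene ring turn along the way? At the saddle point the twist of one ring against the other comes to 1°; it is about 45° in the first minimum and about 45° in the second minimum. The guess of 52° for the twist at the start was about 7° too wide. The dihedral angle C4-C3-C1-C6 is 180° in the transition structure.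

What touches at the top of the path? On the edge where C4 faces N5, the closest contact at the saddle point is Cl7···N5 at 2.90 Å. On the edge where C8 faces C6, the closest contact at the transition state is H8···H9 at 1.83 Å.

We finish with the framework itself. C3-C1 runs from 1.47 Å through 1.48 Å at the transition state to 1.47 Å. The angle C8-C3-C1 is 118° at all three points. The passage with C4 facing C6 was not computed.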